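`N=[C:7]=[CH2:4].C=[CH:5][C:3](C)(N)[OH:8]`

The question is which bonds change when these two molecules meet, and how high the barrier of the step is.

In the molecule with the hydroxyl group, C3 carries a methyl group, an amino group, the hydroxyl oxygen O8 with its hydrogen H8, and a vinyl group attached through C5; in its partner, C7 carries an imino nitrogen on one side and the methylene end C4 on the other: `N=[C:7]=[CH2:4].C=[CH:5][C:3](C)(N)[OH:8]>>[H]/N=[C:7](/[CH3:4])[CH:5]=C.C[C:3](N)=[O:8]`. This step is classed by the bonds that change in it: a carbon-carbon bond forms, a carbon-hydrogen bond forms, a carbon-carbon bond breaks, a hydrogen-oxygen bond breaks, a carbon-oxygen single bond becomes a double bond and a carbon-carbon double bond becomes a single bond; the other members are steps that start from two molecules, taken from a public data set and computed anew, that share this pattern. For the class it counts which bonds change and which of them share an atom, nothing else in the molecules; no member has more than 10 non-hydrogen atoms.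

The partner is a chain of three heavy atoms, C4, C7 and a nitrogen, with a double bond on each side of C7, and the nitrogen bears one hydrogen. C4 takes up H8 from O8: O8-H8 breaks and C4-H8 forms. C3-C5 breaks and C7-C5 forms. C3-O8 rises to a double bond and C4-C7 drops to a single bond. At the saddle point the reacting atoms form a ring of six atoms. C7 is now an imine carbon bearing the vinyl group and a new methyl group, C4 with the former H8; C3 is now the carbonyl carbon of acetamide, with O8 as its oxygen.

Measured from the separated molecules, the two barriers share one level, B3LYP-D3(BJ)/def2-SVP in the gas phase, which also gave geometries and harmonic frequencies; in this class two molecules meet at the saddle point. No vibration is ever at rest; what all of them keep at absolute zero is the zero-point energy, and its change enters the barrier. For this step the calculation gives 51.1 kcal/mol in electronic energy and 49.6 kcal/mol with zero-point energy: its correction is -1.5 kcal/mol. 67 steps counted for the class: a median correction of -2.2 kcal/mol, four in five between -3.3 kcal/mol and -1.3 kcal/mol; this step's correction lies inside that range. Taking 2.2 kcal/mol off the electronic barrier of each of these steps gave the one with zero-point energy to within 1.1 kcal/mol in at least four cases in five: the margin to keep. Here: 48.9 kcal/mol with the median correction, 49.6 kcal/mol by the calculation: 0.7 kcal/mol apart, inside the margin. On the same geometries the more reliable ωB97M-V/def2-TZVP gives this step an electronic barrier of 64.6 kcal/mol.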